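`CC(C)C[C:8](=[CH2:1])[CH2:9][S@@+:6](C)[CH2-:7]>>CC(C)C[C:8]([CH2:1][CH2:7][S:6]C)=[CH2:9]`

`CC(=O)OC[C:8](=[CH2:1])[CH2:9][S@@+:6](C)[CH2-:7]>>CC(=O)OC[C:8]([CH2:1][CH2:7][S:6]C)=[CH2:9]`

One class holds both reactions shown: taken from left to right as drawn, either one is a [2,3]-sigmatropic rearrangement of an allylic sulfonium or ammonium ylide.

The isobutyl member and the acetoxymethyl member share one reacting core, with the same labelled atoms on both sides of the arrow. On the left of each stands a sulfonium ylide: S6 carries the positive charge and bears a methyl group, the methylene C7 with the negative charge, and the methylene C9. C9 is attached to C8, and C8 is double-bonded to the terminal methylene C1. On the right of each stands a neutral sulfide with a terminal alkene: S6, C7 and C1 form a chain running to C8. The right-hand side has a C1-C7 bond that the left-hand side lacks, and the C9-S6 bond is gone. C1-C8 drops to a single bond and C8-C9 rises to a double bond, so C9 is the alkene end on the right. The one group changed between the two reactions is the substituent on C8: isobutyl in the isobutyl member, acetoxymethyl in the acetoxymethyl member. On each side of each reaction it stands on C8 itself, an atom whose bonds change, next to C1 and C9.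

At neither level is a structure relaxed again: reactants and products stand as optimised at B3LYP-D3(BJ)/def2-SVP; a reaction energy is, for both members, the difference between the reactant and the product, each at its lowest located minimum, left-hand side subtracted from right-hand side; reaction energies are ranked with their signs, the more negative being the lower, and not ranked at 1.0 kcal/mol or less apart; what is compared throughout is the electronic reaction energy in the gas phase.

At M06-2X/def2-TZVP the reaction energy of the isobutyl member is -53.5 kcal/mol and that of the acetoxymethyl member -51.8 kcal/mol; the difference comes to 1.7 kcal/mol, and the lower value belongs to the isobutyl member.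

Taken at ωB97M-V/def2-TZVP, the reaction energy is -54.2 kcal/mol in the isobutyl member's case and -52.2 kcal/mol in the acetoxymethyl member's; the difference comes to 2.0 kcal/mol, and the lower value belongs to the isobutyl member.

The difference, the acetoxymethyl member's reaction energy less the isobutyl member's, is itself a reaction energy: that of a formal exchange, the acetoxymethyl member's reaction run forwards and the isobutyl member's run backwards.

The step from M06-2X/def2-TZVP to ωB97M-V/def2-TZVP changes the reaction energy of the isobutyl member by -0.7 kcal/mol and that of the acetoxymethyl member by -0.4 kcal/mol; that takes the difference from +1.7 kcal/mol to +2.0 kcal/mol: a change of 0.3 kcal/mol.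

In this class, where 32 pairs of 41 reactions are counted, a reaction energy shifts by 0.9 kcal/mol in the median, a difference by 0.3 kcal/mol (sizes only); eight in ten differences change by 0.7 kcal/mol at most; for the 14 pairs that can be ranked at M06-2X/def2-TZVP, the ranking at ωB97M-V/def2-TZVP is the same in 14, reversed in none and too close to call in none; the pairs counted for the class include this pair.

If a pair is a new one of this class, the difference at ωB97M-V/def2-TZVP can be put equal to the one at M06-2X/def2-TZVP, a rule that is off by 0.7 kcal/mol or less eight times out of ten; the lower member stays the lower in 14 of 14 pairs that can be ranked; a difference changes by 0.3 kcal/mol in the median, a reaction energy on its own shifts by 0.9 kcal/mol: at least twice as much; the counts compare one setting with the other and give no verdict on either level.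

This pair's own difference changes by 0.3 kcal/mol between the two settings, within the rule's 0.7 kcal/mol; the ranking is the same both times: the isobutyl member lies lower at M06-2X/def2-TZVP and at ωB97M-V/def2-TZVP.

How often such an estimate holds was counted on some computed cases of the class; for further cases it may hold less often.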